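When an imine and an enamine-type alkene close a four-membered ring, how evenly are the two new bonds made at the saddle point, and what does the climb cost?

The two reactants are `[H]/[N:5]=[CH:6]\C` and `C[C:2](N)=[CH2:7]`, and the product is the single ring compound `C[C:2]1(N)[NH:5][CH:6](C)[CH2:7]1`. Reading the drawings side by side, two bonds are new. C7-C6 forms between the methylene end of the alkene and the imine carbon. C2-N5 forms between the substituted alkene carbon and the imine nitrogen. C2-C7 drops to a single bond, and C6-N5 drops to a single bond as well. The four reacting atoms make up a ring of four atoms at the saddle point, and the same four atoms are the ring of the product.

What sits on these atoms? C2 carries a methyl group and an amino group. C7 carries only hydrogens. C6 carries a methyl group and a hydrogen, and N5 carries a hydrogen. The two ends of each partner are therefore unlike. Which of the two new bonds has come further at the saddle point, and how is the charge spread over the four atoms?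

Distances come before anything else. The optimised saddle point has C7-C6 at 1.80 Å and C2-N5 at 2.40 Å at the transition state. To turn distances into bonding a convention is needed: charges are IAO charges and bond orders are Wiberg bond orders in the IAO basis, at B3LYP-D3(BJ)/def2-SVP on the data set's geometries. On the two new bonds, the bond order of C7-C6 at the transition state, 0.63, is larger than that of C2-N5, 0.16. Counted as shares of the change between reactant and product, C7-C6 has made 64% of its change in bond order at the transition state, and C2-N5 has made 16% of its change in bond order. At the transition state, C2-N5 is less advanced than C7-C6. The two former double bonds show a C2-C7 bond order of 1.11 at the transition state and a C6-N5 bond order of 1.27.

Where does the charge sit on the two atoms of the open C2-N5 contact? The calculation gives 0.34 e on C2 and -0.77 e on N5. How evenly do the two new bonds advance? The calculation gives a synchronicity of 0.41 at the transition state. On where the saddle point stands between the two sides: the transition state is early.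

Now the energies, and the convention for them: unless something else is named, an energy here is an electronic energy at B3LYP-D3/TZVP in the gas phase, and a barrier is counted from the separate reactants, each as the data set optimised it on its own. The energies are the RGD1 data set's own, at B3LYP-D3/TZVP; the set assigned the saddle point to this reaction with a trained classifier and reports no path followed from it at a DFT level; bond orders and charges are ours, at B3LYP-D3(BJ)/def2-SVP on the data set's geometries. How high is the climb? The calculation gives a 46.3 kcal/mol barrier in electronic energy at B3LYP-D3/TZVP in the gas phase (above the separate reactants, each as the data set optimised it on its own). How do the two sides compare? The calculation gives a reaction energy of -4.4 kcal/mol in electronic energy at B3LYP-D3/TZVP in the gas phase (between the molecules of the two sides, each as the data set optimised it on its own). For opening the ring again, the calculation gives a 50.7 kcal/mol reverse barrier in electronic energy at B3LYP-D3/TZVP in the gas phase (above the product as the data set optimised it on its own).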